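`CCOC(=O)/[CH:1]=[CH:5]/[CH2:7][CH2:6]/[CH:2]=[CH:9]/C`

An ethyl ester group sits on C1 and a methyl group on C9, the two outer carbons of the reacting unit in `CCOC(=O)/[CH:1]=[CH:5]/[CH2:7][CH2:6]/[CH:2]=[CH:9]/C>>CCOC(=O)[C@H:1]([C@@H:9](C)[CH:2]=[CH2:6])[CH:5]=[CH2:7]`. The step drawn here, read from left to right, is a Cope rearrangement. In the reactant, C1 carries one hydrogen besides the carbonyl carbon of the ester and is double-bonded to C5, which also bears one hydrogen. C9 carries one hydrogen besides its methyl group and is double-bonded to C2, again a carbon with one hydrogen. Both double bonds are drawn trans. Two methylene groups, C7 and C6, are bonded to each other and link C5 to C2, so the carbons C1, C5, C7, C6, C2 and C9 form one unbranched chain with a double bond at each end. Neither drawn molecule contains a ring or carries a charge. Six bonds change. C1-C9 forms, joining the two ends of the chain. C6-C7 breaks, separating the two methylene groups. C1-C5 drops to a single bond, and C2-C9 drops to a single bond. C2-C6 rises to a double bond, and C5-C7 rises to a double bond. In the calculation, the six reacting atoms form a ring at the saddle point, and that ring is a chair. The product `[CH2:7]=[CH:5][C@H:1](C(=O)OCC)[C@@H:9](C)[CH:2]=[CH2:6]` has its new carbon-carbon bond between two adjacent stereocentres: C1 now bears the ester group, a hydrogen and a vinyl group ending in C7, while C9 bears the methyl group, a hydrogen and a vinyl group ending in C6. Counted from the reactant at its lowest located minimum: electronic energies, gas phase, geometries from B3LYP-D3(BJ)/def2-SVP throughout. The barrier of this step: 32.2 kcal/mol at B3LYP-D3(BJ)/def2-SVP; 38.5 kcal/mol at ωB97M-V/def2-TZVP; the move, +6.3 kcal/mol. Among the 506 steps of its class computed alike the median move is +7.2 kcal/mol; between +5.5 kcal/mol and +9.3 kcal/mol lie eight of ten: this step lies inside that span. In eight of ten or more of these steps the class's median, added to the barrier at B3LYP-D3(BJ)/def2-SVP, gave the barrier at ωB97M-V/def2-TZVP to within 2.1 kcal/mol: on a next step of the class computed alike allow for that much. For this step too the sum came within the allowance: 39.4 kcal/mol, 0.9 kcal/mol from its barrier at ωB97M-V/def2-TZVP.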